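The step `O=c1o[cH:1][c:2](-c2ccccc2)[cH:3][cH:7]1.Cl[C:6]#[CH:5]>>O=C1O[C@H:1]2[C:2](c3ccccc3)=[CH:3][C@@H:7]1[C:6](Cl)=[CH:5]2` has to make C7-C6 and C1-C5: which other bonds change between the labelled atoms, and what barrier does the step have?

As drawn, from left to right, this step is a Diels-Alder reaction of a 2-pyrone with an alkyne.

Two bonds form, C7-C6 and C1-C5, and no bond breaks outright; four other bonds change their order. The pyrone `O=c1o[cH:1][c:2](-c2ccccc2)[cH:3][cH:7]1` is a six-membered ring of five carbons and one oxygen: the ring oxygen, the carbonyl carbon, then C7, C3, C2 and C1 in turn. C1 carries a hydrogen and is bonded to the ring oxygen. C2 carries the phenyl group, and C3 carries a hydrogen. C7 carries a hydrogen and is bonded to the carbonyl carbon. In the alternating drawing of this ring, C7-C3 and C2-C1 are the double bonds, and C3-C2 is the single bond between them. C1 and C7 are the two ends of this diene. The alkyne `Cl[C:6]#[CH:5]` has the triple bond C6-C5, with chlorine on C6 and hydrogen on C5. C7 joins the chlorine-bearing C6, and C1 joins the hydrogen-bearing C5. C7-C3 and C2-C1 each drop to a single bond, C3-C2 rises to a double bond, and the triple bond C6-C5 becomes a double bond. The product `O=C1O[C@H:1]2[C:2](c3ccccc3)=[CH:3][C@@H:7]1[C:6](Cl)=[CH:5]2` has a new six-membered ring of carbon atoms, C1, C2, C3, C7, C6 and C5, and the ring oxygen and the carbonyl carbon now form a bridge between C1 and C7. C1 bears its hydrogen, the ring oxygen, C2 and C5; C7 bears its hydrogen, the carbonyl carbon, C3 and C6.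

Barriers from the separated molecules, in electronic energy, in the gas phase, on geometries optimised at B3LYP-D3(BJ)/def2-SVP.

This step's barrier is 18.1 kcal/mol at B3LYP-D3(BJ)/def2-SVP and 20.6 kcal/mol at B3LYP-D3(BJ)/def2-TZVP: it moves by +2.5 kcal/mol.

In its class, 163 steps computed alike, the same change comes to +3.7 kcal/mol in the median and to between +2.9 kcal/mol and +4.6 kcal/mol in eight of ten: this step lies under the lower end of that span.

For a next step of this class computed alike: add the class's median to the barrier at B3LYP-D3(BJ)/def2-SVP and allow for 0.9 kcal/mol: in eight of ten or more of these steps the sum lay that near the barrier at B3LYP-D3(BJ)/def2-TZVP.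

This step's own sum, 21.8 kcal/mol, misses its barrier at B3LYP-D3(BJ)/def2-TZVP by 1.2 kcal/mol: more than the allowance; with nothing added the two barriers lie 2.5 kcal/mol apart; this step is one of the 163 steps counted.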